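`C=[C:7]([N:8]=[C:4]=O)[CH3:9]`

Both reactants carry the same frame: C7 bears a terminal methylene, the nitrogen N8 and the carbon C9, while N8 is double-bonded to C4, the central carbon of the isocyanate. The two members differ at C9 alone. In the hydrogen member, `C=[C:7]([CH3:9])[N:8]=[C:4]=O`, C9 is a methyl carbon with three hydrogens; in the amino member, `C=[C:7]([CH2:9]N)[N:8]=[C:4]=O`, C9 has two hydrogens and an amino group. The step moves C9 across N8, as the amino member shows: `C=[C:7]([N:8]=[C:4]=O)[CH2:9]N>>C=[C:7]=[N:8][C:4](=O)[CH2:9]N`. C9-C7 breaks and C9-C4 forms, C7-N8 rises to a double bond and N8-C4 drops to a single bond. The reacting atoms C9, C7, N8 and C4 form a ring of four atoms at the transition state. The amino group therefore stands directly on the atom that loses one bond and gains another.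

The forecaster reasoned that the migrating carbon would become electron-deficient at the transition state. It reasoned that the amino nitrogen would ease this deficiency by donating its lone pair, while a methyl carbon would have only its hydrogens to offer. The forecaster pictured further help from the amine nitrogen near C4. It thought that the lone pair of that nitrogen could point toward C4 and add some stabilization. The forecaster concluded that the amino member would have the lower barrier, and it guessed a size for the gap.

For the energies that follow, barriers are counted from the minimum at the reactant end of the path; unless something else is named they are given in electronic energy, in the gas phase, at ωB97M-V/def2-TZVP//B3LYP-D3(BJ)/def2-SVP. The blind forecast that the amino member would have the lower barrier does not hold: the barrier in electronic energy above the minimum at the reactant end of the path at ωB97M-V/def2-TZVP//B3LYP-D3(BJ)/def2-SVP in the gas phase for the hydrogen member, 92.3 kcal/mol, is lower than that for the amino member, 94.2 kcal/mol. On the size of the difference, the blind forecast of 3.0 kcal/mol for the gap by which the amino member would lie below the other, both barriers taken in electronic energy above the minimum at the reactant end of the path at ωB97M-V/def2-TZVP//B3LYP-D3(BJ)/def2-SVP in the gas phase, came out 4.9 kcal/mol too large. In the calculation, the barrier in electronic energy above the minimum at the reactant end of the path at ωB97M-V/def2-TZVP//B3LYP-D3(BJ)/def2-SVP in the gas phase of the amino member lies 1.9 kcal/mol above that of the hydrogen member.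

The two transition states can now be read bond by bond. For this reading, the bond orders are of Wiberg's kind, in the IAO basis and the charges are IAO charges, at B3LYP-D3(BJ)/def2-SVP. The question at the substituted atom is how far the new bond C9-C4 has come: the share of its change in bond order that C9-C4 has made at the transition state of the hydrogen member, 54%, is larger than that at the transition state of the amino member, 38%. Then comes the breaking bond C9-C7: the share of its change in bond order that C9-C7 has made at the transition state of the hydrogen member, 64%, is smaller than that at the transition state of the amino member, 79%. Read within one structure, at the transition state of the amino member, C9-C4 is less advanced than C9-C7. Along the path, the transition state is central in both members.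

The charges on C9, C7 and C4 come next. The charge on C9 at the transition state of the hydrogen member, -0.55 e, is more negative than that at the transition state of the amino member, -0.21 e. The charge on C7 at the transition state of the hydrogen member, 0.31 e, is more positive than that at the transition state of the amino member, 0.24 e, and the charge on C4 at the transition state of the hydrogen member, 0.50 e, is more positive than that at the transition state of the amino member, 0.43 e. At the far end of the step, the reaction energy in electronic energy between the minima at the two ends of the path at ωB97M-V/def2-TZVP//B3LYP-D3(BJ)/def2-SVP in the gas phase for the hydrogen member, 20.2 kcal/mol, and that for the amino member, 19.6 kcal/mol, are about the same.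

Does the barrier go along with the share of its change that the forming bond has made at the transition state?

In this pair the lower barrier in electronic energy above the minimum at the reactant end of the path at ωB97M-V/def2-TZVP//B3LYP-D3(BJ)/def2-SVP in the gas phase goes with the larger share of its change in bond order that C9-C4 has made at the transition state.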